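A: Start with the fluoro member, `CO[C:6](=O)[CH-:3][N+:5](C)(C)[CH2:2][C:7](F)=[CH2:4]`. C3 carries the ester group and a formal negative charge, and it is bonded to N5, which has a formal positive charge and two methyl groups. N5 is joined to C2, a methylene carbon, and C2 is joined to C7. C7 bears the fluorine and a double bond to the methylene end C4.

B: And the other member?

A: `CO[C:6](=O)[CH-:3][N+:5](C)(C)[CH2:2][C:7](C(F)(F)F)=[CH2:4]` has a trifluoromethyl group on C7 in place of the fluorine, and the rest is drawn alike.

B: What happens to these atoms?

A: The drawn step is `CO[C:6](=O)[CH-:3][N+:5](C)(C)[CH2:2][C:7](F)=[CH2:4]>>CO[C:6](=O)[C@H:3]([CH2:4][C:7](F)=[CH2:2])[N:5](C)C`. C4-C3 forms and C2-N5 breaks in the same step. C7-C2 rises to a double bond and C4-C7 drops to a single bond. The varied group stands on C7, one bond from C2 and from C4, and neither the bond that forms nor the bond that breaks touches C7.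

B: What would one expect from the structures alone?

A: The forecaster pictured negative charge spreading over C4, C7 and C2 as the carbanion at C3 attacked the alkene. It reasoned that a trifluoromethyl group would draw that charge off and ease the attack at C4. It thought that fluorine would also push lone-pair density into the alkene and would do little for the barrier. It expected the trifluoromethyl member to have the lower barrier, and it guessed a size for the gap.

B: And the barriers?

A: Here the level is ωB97M-V/def2-TZVP//B3LYP-D3(BJ)/def2-SVP in the gas phase, energies are told in electronic energy and a barrier is measured from the reactant at its lowest located minimum, save where something else is named. The blind forecast that the trifluoromethyl member would have the lower barrier holds: the barrier in electronic energy above the reactant at its lowest located minimum at ωB97M-V/def2-TZVP//B3LYP-D3(BJ)/def2-SVP in the gas phase for the trifluoromethyl member, 13.2 kcal/mol, is lower than that for the fluoro member, 16.9 kcal/mol.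

B: By what margin?

A: The barrier in electronic energy above the reactant at its lowest located minimum at ωB97M-V/def2-TZVP//B3LYP-D3(BJ)/def2-SVP in the gas phase of the trifluoromethyl member lies 3.7 kcal/mol below that of the fluoro member. The blind forecast of 2.5 kcal/mol for the gap by which the trifluoromethyl member would lie below the other, both barriers taken in electronic energy above the reactant at its lowest located minimum at ωB97M-V/def2-TZVP//B3LYP-D3(BJ)/def2-SVP in the gas phase, came out 1.2 kcal/mol too small, which counts as a hit.

B: Take the transition states. C2 sits beside the varied group; how far has C2-N5 come?

A: Bond orders are Wiberg bond orders in the IAO basis, at B3LYP-D3(BJ)/def2-SVP. In the calculation, the share of its change in bond order that C2-N5 has made at the transition state of the fluoro member, 37%, is larger than that at the transition state of the trifluoromethyl member, 29%.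

B: And C4-C3, on the other side of C7?

A: The two members are about the same in the mean share of their change in bond order that the two forming and breaking bonds have made and the share of its change in bond order that C4-C3 has made, all at the transition state.

B: Within each member, how do the two bonds stand against each other?

A: C2-N5 is further along than C4-C3 at the transition state of the fluoro member, and at the transition state of the trifluoromethyl member, C4-C3 is less advanced than C2-N5.

B: How evenly do the two change?

A: On that measure, the synchronicity at the transition state of the fluoro member, 0.35, is smaller than that at the transition state of the trifluoromethyl member, 0.49. The transition state is early in both members.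

B: Where does the step end?

A: In `[CH2:2]=[C:7](F)[CH2:4][C@@H:3]([C:6](=O)OC)[N:5](C)C` and `[CH2:2]=[C:7]([CH2:4][C@H:3]([C:6](=O)OC)[N:5](C)C)C(F)(F)F`, where C3 holds C4 and the neutral dimethylamino nitrogen N5. The reaction energy in electronic energy between the reactant and the product, each at its lowest located minimum at ωB97M-V/def2-TZVP//B3LYP-D3(BJ)/def2-SVP in the gas phase for the fluoro member, -38.2 kcal/mol, and that for the trifluoromethyl member, -38.1 kcal/mol, are about the same.

B: And at the level that gave the geometries?

A: The barrier in electronic energy above the reactant at its lowest located minimum at B3LYP-D3(BJ)/def2-SVP in the gas phase for the trifluoromethyl member, 8.4 kcal/mol, is lower than that for the fluoro member, 10.5 kcal/mol.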